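Start with what sits on the reacting atoms, as drawn. The ring partner is `Cl[C:7]1=[CH:3]C[CH:4]=[CH:5]1`, a five-membered ring with two double bonds. Chlorine sits on C7, an inner carbon of the diene, and C3 is its direct neighbour at one end of the diene. C4 at the other end carries hydrogen, with C5 between it and C7. A single methylene carbon links C3 and C4. The other partner is `C/[N:6]=[CH:1]/c1cc(F)cc(F)c1`. Its carbon-nitrogen double bond is C1-N6. N6 bears a methyl group, and C1 bears a hydrogen and a phenyl ring with two fluorines.

Two bonds must form, one at each end of that double bond, and the imine can line up two ways round. In the meta pairing, C3-C1 and C4-N6 form, as in `Cl[C:7]1=[CH:3]C[CH:4]=[CH:5]1.C/[N:6]=[CH:1]/c1cc(F)cc(F)c1>>C[N:6]1[C@H:4]2C[C@H:3]([C:7](Cl)=[CH:5]2)[C@H:1]1c1cc(F)cc(F)c1`. In the para pairing, C4-C1 and C3-N6 form, as in `Cl[C:7]1=[CH:3]C[CH:4]=[CH:5]1.C/[N:6]=[CH:1]/c1cc(F)cc(F)c1>>C[N:6]1[C@@H:3]2C[C@@H:4]([CH:5]=[C:7]2Cl)[C@@H:1]1c1cc(F)cc(F)c1`. The meta pairing ties C1 to the neighbour of the chlorine-bearing carbon, and the para pairing ties N6 to it. Each pairing comes in an exo and an endo form, which gives four paths: exo meta, endo meta, exo para and endo para. On all four, the reacting atoms form a ring of six atoms at the transition state. In the same step, C1-N6 drops to a single bond, C3-C7 and C4-C5 each drop to a single bond, and C5-C7 rises to a double bond.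

The forecaster reasoned that C1 would be the electrophilic end of the imine, with N6 the more electron-rich end. It reasoned that the lone pairs of the chlorine would make C3 the most nucleophilic end of the diene. The forecaster expected that matching C3 with C1 would put both meta paths below both para paths. The forecaster thought that the imine was too weakly activated to reward an endo aryl ring. It judged that exo should lie below endo within each pairing. It expected the split between meta and para to be larger than the split between exo and endo.

Energies are given in electronic energy at ωB97M-V/def2-TZVP//B3LYP-D3(BJ)/def2-SVP in the gas phase and a barrier is counted from the separated molecules, unless something else is named. On the four barriers, the blind forecast that the barriers would rise in the order the exo meta path, the endo meta path, the exo para path and the endo para path does not hold: in rising order of the barrier in electronic energy above the separated molecules at ωB97M-V/def2-TZVP//B3LYP-D3(BJ)/def2-SVP in the gas phase: the exo meta path, 21.4 kcal/mol, and the exo para path, 22.3 kcal/mol, about the same; the endo meta path, 23.7 kcal/mol; the endo para path, 25.1 kcal/mol.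

Take the two exo paths next: the barrier in electronic energy above the separated molecules at ωB97M-V/def2-TZVP//B3LYP-D3(BJ)/def2-SVP in the gas phase of the exo meta path and that of the exo para path lie 0.9 kcal/mol apart, which counts as about the same. The exo meta path and the exo para path lie too close to name a winner. Set beside the endo meta path, the barrier in electronic energy above the separated molecules at ωB97M-V/def2-TZVP//B3LYP-D3(BJ)/def2-SVP in the gas phase of the exo meta path lies 2.3 kcal/mol below that of the endo meta path. Set beside the endo para path, the barrier in electronic energy above the separated molecules at ωB97M-V/def2-TZVP//B3LYP-D3(BJ)/def2-SVP in the gas phase of the exo meta path lies 3.7 kcal/mol below that of the endo para path.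

What do the transition states look like? Bond orders are Wiberg bond orders in the IAO basis and charges are IAO charges, at B3LYP-D3(BJ)/def2-SVP. The transition state is central in all four paths. Take the two new bonds path by path. C3-C1 stands at 42% of its change in bond order at the transition state of the exo meta path, and C4-N6 stands at 48% of its change in bond order. The endo meta path makes the same two bonds. C3-C1 stands at 35% of its change in bond order at the transition state of the endo meta path, and C4-N6 stands at 55% of its change in bond order. At the transition state of the endo meta path, C4-N6 is further along than C3-C1. The para pairing joins the imine to the diene ends the other way round. C4-C1 stands at 39% of its change in bond order at the transition state of the exo para path, and C3-N6 stands at 49% of its change in bond order. C4-C1 stands at 38% of its change in bond order at the transition state of the endo para path, and C3-N6 stands at 51% of its change in bond order.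

Charges on the reacting atoms can be set side by side as well, taking N6 and the diene end that meets C1. The calculation places -0.29 e on N6 at the transition state of the exo meta path and -0.14 e on C3. Next comes -0.26 e on N6 at the transition state of the endo meta path, beside -0.18 e on C3. The para pairing shows -0.27 e on N6 at the transition state of the exo para path and -0.12 e on C4. Its endo form shows -0.27 e on N6 at the transition state of the endo para path and -0.14 e on C4.

A second set of barriers stands beside the first. For the exo paths there are a barrier on the exo meta path of 16.5 kcal/mol in electronic energy above the separated molecules at B3LYP-D3(BJ)/def2-SVP in the gas phase and a barrier on the exo para path of 16.7 kcal/mol in electronic energy above the separated molecules at B3LYP-D3(BJ)/def2-SVP in the gas phase. For the endo paths there are a barrier on the endo meta path of 17.6 kcal/mol in electronic energy above the separated molecules at B3LYP-D3(BJ)/def2-SVP in the gas phase and a barrier on the endo para path of 19.6 kcal/mol in electronic energy above the separated molecules at B3LYP-D3(BJ)/def2-SVP in the gas phase.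

Now the reaction energies. In rising order of the reaction energy in electronic energy between the separate, relaxed molecules of the two sides at ωB97M-V/def2-TZVP//B3LYP-D3(BJ)/def2-SVP in the gas phase: the exo para path, -18.8 kcal/mol, and the exo meta path, -18.5 kcal/mol, about the same; the endo meta path, -16.7 kcal/mol, and the endo para path, -16.4 kcal/mol, about the same. Does the reaction energy go along with the barrier here?

Among the four paths, in every pair that differs in both, the lower barrier in electronic energy above the separated molecules at ωB97M-V/def2-TZVP//B3LYP-D3(BJ)/def2-SVP in the gas phase goes with the lower reaction energy between the separate, relaxed molecules of the two sides; in one further pair the barrier differs though the reaction energy does not.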